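`C[C@H:4]1[CH2:8][C:7](c2ccc([N+](=O)[O-])cc2)=[N:2]1`

Let's take this one slowly, because a single saddle point can carry several barriers. Look at the four-membered ring. C4 carries a methyl group and one hydrogen. C7 carries a phenyl ring with a nitro group opposite the point of attachment. C8 is a methylene group between C4 and C7, and N2 is joined to C7 by a double bond and to C4 by a single bond. Here is the step as drawn: `C[C@H:4]1[CH2:8][C:7](c2ccc([N+](=O)[O-])cc2)=[N:2]1>>C/[CH:4]=[N:2]\[C:7](c1ccc([N+](=O)[O-])cc1)=[CH2:8]`. What has to change? C8-C4 breaks. C8-C7 rises to a double bond, N2-C4 rises to a double bond, and C7-N2 drops to a single bond. The ring has become an open chain.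

As drawn, from left to right, this step is a four-electron ring opening of a 1-azetine.

So how high is the barrier? How far does that number move when you change the method for the energy? And what does a surrounding medium do to it?

You need a convention for counting: unless something else is named, an energy here is an electronic energy at ωB97M-V/def2-TZVP on geometries from B3LYP-D3(BJ)/def2-SVP in the gas phase, and a barrier is counted from the reactant at its lowest located minimum. On that convention, the calculation gives a barrier of 41.5 kcal/mol in electronic energy above the reactant at its lowest located minimum at ωB97M-V/def2-TZVP//B3LYP-D3(BJ)/def2-SVP in the gas phase.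

Now hold the structures still and change only the method. Keeping the structures of the saddle point and of the minima on both sides as B3LYP-D3(BJ)/def2-SVP gave them, the barrier in electronic energy above the reactant at its lowest located minimum in the gas phase is 38.0 kcal/mol at B3LYP-D3(BJ)/def2-SVP, 41.4 kcal/mol at M06-2X/6-311+G(d,p), 41.3 kcal/mol at M06-2X/def2-TZVP, 42.8 kcal/mol at ωB97X-D/def2-TZVP and 41.5 kcal/mol at ωB97M-V/def2-TZVP.

What does each comparison with the geometry's own method come to? Take them one at a time. Going from B3LYP-D3(BJ)/def2-SVP to M06-2X/6-311+G(d,p)//B3LYP-D3(BJ)/def2-SVP, in electronic energy in the gas phase, raises the barrier, counted from the reactant at its lowest located minimum, by 3.3 kcal/mol. Next, going from B3LYP-D3(BJ)/def2-SVP to M06-2X/def2-TZVP//B3LYP-D3(BJ)/def2-SVP, in electronic energy in the gas phase, raises the barrier, counted from the reactant at its lowest located minimum, by 3.2 kcal/mol. The third comparison runs the same way: going from B3LYP-D3(BJ)/def2-SVP to ωB97X-D/def2-TZVP//B3LYP-D3(BJ)/def2-SVP, in electronic energy in the gas phase, raises the barrier, counted from the reactant at its lowest located minimum, by 4.8 kcal/mol.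

And the medium? You have two solvents here, each with two continuum models. Going from the gas phase to a conductor-like polarizable continuum model of acetonitrile at B3LYP-D3(BJ)/def2-SVP, in electronic energy, moves the barrier, counted from the reactant at its lowest located minimum, by 0.2 kcal/mol, which counts as about the same. With the second model of that solvent, going from the gas phase to the SMD (solvation model based on density) continuum model of acetonitrile at B3LYP-D3(BJ)/def2-SVP, in electronic energy, raises the barrier, counted from the reactant at its lowest located minimum, by 1.1 kcal/mol. Now turn to the other solvent. Going from the gas phase to a conductor-like polarizable continuum model of toluene at B3LYP-D3(BJ)/def2-SVP, in electronic energy, moves the barrier, counted from the reactant at its lowest located minimum, by 0.1 kcal/mol, which counts as about the same. Its second model completes the set: going from the gas phase to the SMD (solvation model based on density) continuum model of toluene at B3LYP-D3(BJ)/def2-SVP, in electronic energy, moves the barrier, counted from the reactant at its lowest located minimum, by 0.9 kcal/mol, which counts as about the same.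

Where does the step lead, then? The calculation finds a -3.3 kcal/mol reaction energy in electronic energy between the minima at the two ends of the path at B3LYP-D3(BJ)/def2-SVP in the gas phase. It also finds a 0.9 kcal/mol reaction energy in electronic energy between the minima at the two ends of the path at ωB97M-V/def2-TZVP//B3LYP-D3(BJ)/def2-SVP in the gas phase.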